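`COC(=O)[CH:8]=[N+:2]=[N-:5].COc1ccc([N:6]=[C:1]=[S:7])cc1`

I read the drawing before anything else. C8 carries one hydrogen and the ester group. C8 is bonded to N2, and N5 stands at the end of that chain. N2 bears the positive formal charge and N5 the negative one. In the other molecule C1 sits between N6 and S7. N6 bears the aromatic ring, with its methoxy group para to the nitrogen. S7 is terminal and bears nothing else. C1 carries no hydrogen. That is enough to write the step down: `COC(=O)[CH:8]=[N+:2]=[N-:5].COc1ccc([N:6]=[C:1]=[S:7])cc1>>COC(=O)[C@H:8]1[N:2]=[N:5]/[C:1](=[N:6]\c2ccc(OC)cc2)[S:7]1`.

The step drawn here, read from left to right, is a 1,3-dipolar cycloaddition of a diazo compound to an isothiocyanate. This way round at the carbon-sulfur double bond is one of several ways in which these two partners could add: at either double bond of the isothiocyanate group, and either way round at each; calculation alone does not settle which way such partners take in an experiment.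

I count the bonds. Two bonds form: C8-S7 and N5-C1. C8-N2 drops to a single bond. S7-C1 drops to a single bond. N2-N5 is drawn double on both sides, and N6-C1 too. The product holds a five-membered ring. I walk round it: C8, N2, N5, C1, S7, and back to C8. N6 stands outside the ring, on C1. C8 now holds four different groups: hydrogen, the ester group, N2 and S7.

The drawing leaves three things open: the height of the climb, the place of the transition state, and the order of the two new bonds. Before any number I fix my terms. Unless something else is named, an energy here is an electronic energy at B3LYP-D3(BJ)/def2-SVP in the gas phase and a barrier is counted from the complex of the two partners. By bond order is meant the Wiberg bond order in the IAO basis, by charge the IAO charge.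

I watch two pairs of atoms now: C8 with S7, and N5 with C1. 25% of the way along the stretch of the path in which the bonds change, the electronic energy at B3LYP-D3(BJ)/def2-SVP in the gas phase lies 32.7 kcal/mol above the complex of the two partners; C8-S7 measures 2.53 Å (bond order 0.16), N5-C1 measures 2.23 Å (0.20).

How high is the climb? The calculation finds a barrier of 38.2 kcal/mol in electronic energy above the complex of the two partners at B3LYP-D3(BJ)/def2-SVP in the gas phase. Beside it stands a barrier of 37.8 kcal/mol in electronic energy above the complex of the two partners at ωB97M-V/def2-TZVP//B3LYP-D3(BJ)/def2-SVP in the gas phase.

Where does the transition state lie? The transition state lies at 47% of the stretch of the path in which the bonds change. And how far have the two forming bonds come there? Early or late is judged here by the bond orders: on average the two forming bonds have come 42% of their way at the transition state (early under 40%, late over 60%), which makes it central; the place on the way, in per cent of the stretch, is a second measure.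

Along the path the bonds change in one stage. Do C8-S7 and N5-C1 change together or one after the other? Along the path C8-S7 and N5-C1 change together.

Then I go to the product side of the top and read the same two bonds, C8-S7 and N5-C1. 96% of the way along the stretch of the path in which the bonds change, the electronic energy at B3LYP-D3(BJ)/def2-SVP in the gas phase lies 14.9 kcal/mol above the complex of the two partners; C8-S7 measures 1.99 Å (bond order 0.89), N5-C1 measures 1.51 Å (0.97).

The path goes on beyond the point at 96% of that stretch: the energy there is still 7.0 kcal/mol above the minimum at the product end of the path. The computed step carries a reaction energy of 7.9 kcal/mol in electronic energy between the minima at the two ends of the path at B3LYP-D3(BJ)/def2-SVP in the gas phase. This step's reaction energy is better taken from ωB97M-V/def2-TZVP, which on the same geometries gives 0.0 kcal/mol.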